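Two partners meet in this step. In the azide `CS(=O)(=O)[N:9]=[N+:3]=[N-:5]` the methanesulfonyl group sits on N9, and N5 is the terminal nitrogen. In the alkyne `[CH:8]#[C:1]COC(F)(F)F` a methylene group bearing the trifluoromethoxy group sits on C1, while C8 carries a hydrogen. The reaction as drawn is `CS(=O)(=O)[N:9]=[N+:3]=[N-:5].FC(F)(F)OC[C:1]#[CH:8]>>CS(=O)(=O)[n:9]1[n:3][n:5][c:1](COC(F)(F)F)[cH:8]1`. The step drawn here, read from left to right, is a 1,3-dipolar cycloaddition of an azide to an alkyne. Two bonds form, N9-C8 and N5-C1. The drawn product holds a five-membered ring.

The forecaster reasoned that the methanesulfonyl group would lower the frontier orbitals of the azide. The forecaster judged that the alkyne would be mildly deactivated by its substituent. The forecaster expected the bending of azide and alkyne to cost significant energy on the way to the transition state. The forecaster expected a barrier somewhat below that of an alkyl azide because of the sulfonyl group. The forecaster expected a strongly exothermic step, because two pi bonds would give way to two sigma bonds and a triazole ring would be created.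

The setting, unless another is named: electronic energy, ωB97M-V/def2-TZVP//B3LYP-D3(BJ)/def2-SVP, the gas phase, with a barrier measured from the separated molecules. The calculation gives a 19.5 kcal/mol barrier at ωB97M-V/def2-TZVP//B3LYP-D3(BJ)/def2-SVP in the gas phase, in electronic energy, above the separated molecules. For the height of this saddle point, the blind forecast of 22.0 kcal/mol for the barrier in electronic energy above the separated molecules at ωB97M-V/def2-TZVP//B3LYP-D3(BJ)/def2-SVP in the gas phase turned out 2.5 kcal/mol too high.

Zero-point energy is the vibrational energy that a molecule retains in its lowest vibrational state. Including that term brings a 20.3 kcal/mol barrier at ωB97M-V/def2-TZVP//B3LYP-D3(BJ)/def2-SVP in the gas phase, in electronic energy with zero-point energy, above the separated molecules. Enthalpy gives a 19.8 kcal/mol barrier at ωB97M-V/def2-TZVP//B3LYP-D3(BJ)/def2-SVP in the gas phase, in enthalpy, above the separated molecules. Moving on to free energy, the calculation arrives at a 33.6 kcal/mol barrier at ωB97M-V/def2-TZVP//B3LYP-D3(BJ)/def2-SVP in the gas phase, in free energy (harmonic, 1 atm), above the separated molecules. A separate treatment of the low modes yields a 34.4 kcal/mol barrier at ωB97M-V/def2-TZVP//B3LYP-D3(BJ)/def2-SVP in the gas phase, in free energy (low modes after Grimme, 1 atm), above the separated molecules. The other standard state brings a 31.7 kcal/mol barrier at ωB97M-V/def2-TZVP//B3LYP-D3(BJ)/def2-SVP in the gas phase, in free energy (harmonic, 1 M), above the separated molecules and, with those low modes, a 32.5 kcal/mol barrier at ωB97M-V/def2-TZVP//B3LYP-D3(BJ)/def2-SVP in the gas phase, in free energy (low modes after Grimme, 1 M), above the separated molecules.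

The next question is the method. Level after level on the same structures (the saddle point and the minima on both sides, from B3LYP-D3(BJ)/def2-SVP), the barrier in electronic energy above the separated molecules in the gas phase reads 13.0 kcal/mol at B3LYP-D3(BJ)/def2-SVP, 11.5 kcal/mol at B3LYP-D3(BJ)/6-31G(d), 17.6 kcal/mol at B3LYP-D3(BJ)/def2-TZVP, 18.7 kcal/mol at ωB97X-D/6-311+G(d,p) and 19.5 kcal/mol at ωB97M-V/def2-TZVP. Set against the level of the geometries, going from B3LYP-D3(BJ)/def2-SVP to B3LYP-D3(BJ)/6-31G(d)//B3LYP-D3(BJ)/def2-SVP, in electronic energy in the gas phase, lowers the barrier, counted from the separated molecules, by 1.5 kcal/mol. Likewise, going from B3LYP-D3(BJ)/def2-SVP to B3LYP-D3(BJ)/def2-TZVP//B3LYP-D3(BJ)/def2-SVP, in electronic energy in the gas phase, raises the barrier, counted from the separated molecules, by 4.6 kcal/mol. In the same way, going from B3LYP-D3(BJ)/def2-SVP to ωB97X-D/6-311+G(d,p)//B3LYP-D3(BJ)/def2-SVP, in electronic energy in the gas phase, raises the barrier, counted from the separated molecules, by 5.7 kcal/mol.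

The step ends in the triazole. The path carries a reaction energy of -62.7 kcal/mol at ωB97M-V/def2-TZVP//B3LYP-D3(BJ)/def2-SVP in the gas phase, in electronic energy, between the minima at the two ends of the path. The calculation also has a reaction energy of -61.7 kcal/mol at B3LYP-D3(BJ)/def2-SVP in the gas phase, in electronic energy, between the minima at the two ends of the path. The step closes with a reaction energy of -68.1 kcal/mol at ωB97M-V/def2-TZVP//B3LYP-D3(BJ)/def2-SVP in the gas phase, in electronic energy, between the separate, relaxed molecules of the two sides. The blind forecast of -62.0 kcal/mol for the reaction energy in electronic energy between the separate, relaxed molecules of the two sides at ωB97M-V/def2-TZVP//B3LYP-D3(BJ)/def2-SVP in the gas phase turned out 6.1 kcal/mol too high.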